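Question: for the rearrangement `C=[C:2]=[c:4]1[c:5](=O)[c:9]1=C>>C=[C:2]1[C:4](=[C:5]=O)[C:9]1=C`, follow the path from the reactant end to the product end and say where the transition state lies, in what order the two ring bonds change, and how high the barrier is.

Start at the reactant end, with every bond still as drawn. The reactant `C=[C:2]=[c:4]1[c:5](=O)[c:9]1=C` holds a ring of three carbon atoms: C4, C5 and C9. C5 carries the oxygen atom. C9 carries a methylene group outside the ring. C4 is joined by a double bond to C2, which lies outside the ring and itself carries a terminal methylene group. In the product `C=[C:2]1[C:4](=[C:5]=O)[C:9]1=C` there is again a ring of three carbon atoms, but its members are C2, C4 and C9. C5 with its oxygen atom now stands outside the ring, attached to C4 alone.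

Reading one drawing against the other gives the list of changes. C9-C2 forms. C5-C9 breaks. C4-C2 drops to a single bond, and C5-C4 rises to a double bond. C4 stays bonded to C2, C5 and C9 throughout, so C9 in effect moves its bond from one neighbour of C4 to the other. The reacting atoms C2, C4, C5 and C9 form a ring of four atoms at the transition state.

Three questions are open. Do the making and the breaking of the two bonds at C9 run side by side, or one after the other? Where on the path does the energy reach its top? How high is that top?

Two conventions are needed for the walk along the path. For the energies, energies are given in electronic energy at B3LYP-D3(BJ)/def2-SVP in the gas phase, unless something else is named, and a barrier is counted from the minimum at the reactant end of the path. For the bonds, the bond orders are of Wiberg's kind, in the IAO basis and the charges are IAO charges.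

The place to look at the start of the stretch is C9 and its distances to C2 and C5: at 1% of the stretch of the path in which the bonds change the electronic energy at B3LYP-D3(BJ)/def2-SVP in the gas phase is 27.1 kcal/mol above the minimum at the reactant end of the path, with C9-C2 at 2.27 Å (bond order 0.10), C5-C9 at 1.44 Å (0.99).

Next comes the question of where the top of the profile lies. In the calculation, the transition state comes at 27% of the stretch of the path in which the bonds change. What do the two bonds at C9 look like there? The optimised saddle point answers, for at 27% of the stretch of the path in which the bonds change the electronic energy at B3LYP-D3(BJ)/def2-SVP in the gas phase is 37.6 kcal/mol above the minimum at the reactant end of the path, with C9-C2 at 1.95 Å (bond order 0.41), C5-C9 at 1.46 Å (0.93).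

The height of the top is a barrier of 37.6 kcal/mol in electronic energy above the minimum at the reactant end of the path at B3LYP-D3(BJ)/def2-SVP in the gas phase. With the second method on the same geometry, the computed value is a barrier of 32.9 kcal/mol in electronic energy above the minimum at the reactant end of the path at ωB97M-V/def2-TZVP//B3LYP-D3(BJ)/def2-SVP in the gas phase.

Beyond the top, the thing to watch is again C9, now with an eye on what remains of its link to C5 and on the state of the link to C2: at 75% of the stretch of the path in which the bonds change the electronic energy at B3LYP-D3(BJ)/def2-SVP in the gas phase is 16.8 kcal/mol above the minimum at the reactant end of the path, with C9-C2 at 1.40 Å (bond order 1.05), C5-C9 at 1.90 Å (0.32).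

That leaves the question of sequence for the two bonds at C9, and the computed bond orders settle it: along the path C5-C9 lags behind C9-C2.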